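Which end of `[N-]=[N+]=O` bonds to which carbon of `CC#Cc1ccoc1`, and how high is the barrier each way?

Let us begin with the drawings and take them slowly, atom by atom. In `[N-:1]=[N+:7]=[O:6]` the three atoms form a chain. The terminal nitrogen N1 carries the formal negative charge, the central nitrogen N7 carries the formal positive charge, and the oxygen O6 sits at the other end. In `C[C:2]#[C:9]c1ccoc1` the triple bond joins two carbons with different neighbours: C2 carries a methyl group, and C9 carries a furyl ring.

Now look at what the drawings allow. The two ends of the chain, N1 and O6, each reach for one alkyne carbon, while N7 stays in the middle and makes no new bond to carbon. Nothing leaves either molecule, and every atom of both ends up in the product. The whole question is therefore one of orientation, and there are exactly two ways to line the molecules up.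

Path 1 runs like this: `[N-:1]=[N+:7]=[O:6].C[C:2]#[C:9]c1ccoc1>>C[c:2]1[o:6][n:7][n:1][c:9]1-c1ccoc1`. Here O6-C2 forms and N1-C9 forms, giving `Cc1onnc1-c1ccoc1`, with the oxygen next to the methyl-bearing carbon. Path 2 swaps the pairing: `[N-:1]=[N+:7]=[O:6].C[C:2]#[C:9]c1ccoc1>>C[c:2]1[n:1][n:7][o:6][c:9]1-c1ccoc1`. Here O6-C9 forms and N1-C2 forms, giving `C[c:2]1[n:1][n:7][o:6][c:9]1-c1ccoc1`, with the oxygen next to the furyl-bearing carbon. Each product has a ring of five atoms, made up of C2, C9, N1, N7 and O6.

What might one guess from the structures alone? The forecaster reasoned that N1 would be the nucleophilic end and O6 the weaker partner, which is probably mistaken, as in nitrous oxide the oxygen is usually the nucleophilic end and the terminal nitrogen the electrophilic one. The forecaster mistakenly thought that attack by N1 as a nucleophile would leave positive character on the other alkyne carbon, whereas a nucleophile's attack leaves negative character there. The forecaster thought that C9 would carry the supposed positive charge better through its furyl ring than C2 through its methyl group. The forecaster reasoned that N1 should therefore bond to C2 and O6 to C9. The forecaster argued that the oxygen end would also tolerate the larger furyl ring better. The forecaster expected that path 2 would have the lower barrier.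

Here is how energies are counted from now on: unless something else is named, an energy here is an electronic energy at ωB97M-V/def2-TZVP on geometries from B3LYP-D3(BJ)/def2-SVP in the gas phase and a barrier is counted from the separated molecules. On the barriers, the blind forecast that path 2 would have the lower barrier does not hold: the barrier in electronic energy above the separated molecules at ωB97M-V/def2-TZVP//B3LYP-D3(BJ)/def2-SVP in the gas phase on path 2, 29.9 kcal/mol, and that on path 1, 29.0 kcal/mol, are about the same.

Next we walk each path to its transition state, where the reacting atoms form a ring of five atoms in both cases. One note on the scale for the new bonds: the bond orders are of Wiberg's kind, in the IAO basis, at B3LYP-D3(BJ)/def2-SVP.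

Take path 1 to begin with. The optimised structure has O6-C2 at 2.16 Å and N1-C9 at 2.05 Å at the transition state of path 1. In terms of bond order, O6-C2 stands at 23% of its change in bond order, and N1-C9 stands at 30% of its change in bond order.

Path 2 pairs the atoms the other way round, and its saddle point shows O6-C9 at 2.21 Å and N1-C2 at 2.01 Å at the transition state of path 2. On the same scale, O6-C9 stands at 21% of its change in bond order, and N1-C2 stands at 31% of its change in bond order.

Where do these saddle points sit along the way from the molecules to the ring? The calculation answers that the transition state is early in both paths.

Now put the two paths next to each other, as you asked: the barrier in electronic energy above the separated molecules at ωB97M-V/def2-TZVP//B3LYP-D3(BJ)/def2-SVP in the gas phase of path 1 and that of path 2 lie 0.9 kcal/mol apart, which counts as about the same. Path 1 and path 2 lie too close to name a winner.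

Turn to the product side, where the two ring isomers lie: the reaction energy in electronic energy between the separate, relaxed molecules of the two sides at ωB97M-V/def2-TZVP//B3LYP-D3(BJ)/def2-SVP in the gas phase on path 2, -45.2 kcal/mol, and that on path 1, -45.4 kcal/mol, are about the same.

A second reading of the two barriers is available as well: the barrier in electronic energy above the separated molecules at B3LYP-D3(BJ)/def2-SVP in the gas phase on path 2, 24.4 kcal/mol, and that on path 1, 23.6 kcal/mol, are about the same.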